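The bonds to make and break in `N[C:6](=O)[N:5](O)N[CH:1]=[O:7]>>N[C:6](=O)[O:7][C@@H:1]1N[N:5]1O` are these: N5-C1 and C6-O7 form, N5-C6 breaks, and C1-O7 drops to a single bond. A class means here the same pattern of bonds that form, break or change their order, between the same elements; its members are steps of two public data sets, computed anew.

Note to self: start with the reactant, `N[C:6](=O)[N:5](O)N[CH:1]=[O:7]`, an open chain with no ring anywhere. Read along its bonds: C6, N5, an unlabelled nitrogen, C1, O7, five atoms in sequence with C6 and O7 at the two ends. C6 is a carbonyl carbon. Besides its bond to N5 it carries an amino group and a doubly bonded oxygen, and this step leaves both of those in place. N5 has three neighbours: C6, the unlabelled nitrogen and the oxygen of a hydroxyl group. That hydroxyl group stays on N5 throughout. The unlabelled nitrogen bears one hydrogen and links N5 to C1. C1 is the carbon of a formyl group, with one hydrogen and the double bond to O7. O7 has no other bond partner in the reactant. So the carbamoyl group, meaning C6 with its amino group and carbonyl oxygen, sits on N5 at the start.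

At the saddle point the reacting atoms N5, C1, O7 and C6 form a ring of four atoms.

The product, `N[C:6](=O)[O:7][C@@H:1]1N[N:5]1O`, has a three-membered ring of C1, N5 and the unlabelled nitrogen, closed by the new N5-C1 bond. The carbamoyl group now stands on O7 through the new C6-O7 bond. C1 bears O7 and one hydrogen beside its two ring nitrogens, and N5 bears the hydroxyl group.

Barriers from the minimum at the reactant end of the path, in electronic energy, in the gas phase, on geometries optimised at B3LYP-D3(BJ)/def2-SVP. 70.0 kcal/mol at M06-2X/def2-TZVP, 70.4 kcal/mol at ωB97M-V/def2-TZVP: this step's barrier moves by +0.4 kcal/mol between the two. The class's own record, 96 steps computed alike: a median move of -0.6 kcal/mol, eight of ten from -2.4 kcal/mol to +0.5 kcal/mol: this step lies inside that span. A next step of this class computed alike: its barrier at M06-2X/def2-TZVP plus the class's median, give or take 1.8 kcal/mol, is what to expect at ωB97M-V/def2-TZVP: it held in eight of ten or more of these steps. On this step itself 70.0 kcal/mol with the median added gives 69.4 kcal/mol, 1.0 kcal/mol from the 70.4 kcal/mol at ωB97M-V/def2-TZVP: within that allowance; taken as it is, the barrier at M06-2X/def2-TZVP misses that at ωB97M-V/def2-TZVP by 0.4 kcal/mol; this step is itself among the 96 steps counted.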